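`C[S:1]Cc1cccc(F)c1.C[CH:8](C)[Cl:3]`

Notes to self on this sulfide and chloride pair. S1 carries a methyl group and a benzyl group, and the ring of that benzyl group bears a fluorine meta to the methylene. C8 carries two methyl groups, one hydrogen and Cl3. The reaction as drawn: `C[S:1]Cc1cccc(F)c1.C[CH:8](C)[Cl:3]>>C[S@@+:1](Cc1cccc(F)c1)[CH:8](C)C.[Cl-:3]`. As drawn, from left to right, this step is a bimolecular alkylation of a sulfide by an alkyl halide to a sulfonium salt. On the right, S1 has three carbons and a positive charge, and Cl3 stands alone as chloride. So the S1-C8 bond forms and the C8-Cl3 bond breaks.

What would one expect from the structures alone? The forecaster reasoned that S1 would attack C8 from the side opposite Cl3. It reasoned that the benzyl group and its fluorine would make the lone pair on S1 a bit less available. It expected the two methyl groups on C8 to obstruct that approach. Chloride should be only a fair leaving group. The forecaster concluded that all of this would push the barrier up.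

For the reaction energy, a neutral pair would become a cation and an anion. The forecaster thought that this charge separation would cost energy even with dielectric screening. It expected the new S1-C8 bond to be weaker than the lost C8-Cl3 bond, so the products should lie above the reactants.

Now the convention for everything that comes next: barriers are counted from the separated molecules; unless something else is named they are given in electronic energy, in a conductor-like polarizable continuum model of acetonitrile, at ωB97M-V/def2-TZVP//B3LYP-D3(BJ)/ma-def2-SVP (with p functions on hydrogen); the geometries were optimised in that medium too. The barrier itself comes out as a 23.6 kcal/mol barrier in electronic energy above the separated molecules at ωB97M-V/def2-TZVP//B3LYP-D3(BJ)/ma-def2-SVP (with p functions on hydrogen) in a conductor-like polarizable continuum model of acetonitrile. The blind forecast of 27.0 kcal/mol for the barrier in electronic energy above the separated molecules at ωB97M-V/def2-TZVP//B3LYP-D3(BJ)/ma-def2-SVP (with p functions on hydrogen) in a conductor-like polarizable continuum model of acetonitrile lies 3.4 kcal/mol over the calculated value.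

Next question: how much does that figure depend on the method? Side by side, with the saddle point and the minima on both sides kept as optimised at B3LYP-D3(BJ)/ma-def2-SVP (with p functions on hydrogen), the barrier in electronic energy above the separated molecules in a conductor-like polarizable continuum model of acetonitrile comes to 13.9 kcal/mol at B3LYP-D3(BJ)/ma-def2-SVP (with p functions on hydrogen), 17.0 kcal/mol at B3LYP-D3(BJ)/def2-TZVP, 23.6 kcal/mol at ωB97X-D/def2-TZVP and 23.6 kcal/mol at ωB97M-V/def2-TZVP.

Now the solvent shifts. Going from the gas phase to a conductor-like polarizable continuum model of dichloromethane at B3LYP-D3(BJ)/ma-def2-SVP (with p functions on hydrogen), both on the geometries optimised in a conductor-like polarizable continuum model of acetonitrile, in electronic energy, lowers the barrier, counted from the separated molecules, by 10.4 kcal/mol. Next in the series, going from the gas phase to a conductor-like polarizable continuum model of acetonitrile at B3LYP-D3(BJ)/ma-def2-SVP (with p functions on hydrogen), both on the geometries optimised in a conductor-like polarizable continuum model of acetonitrile, in electronic energy, lowers the barrier, counted from the separated molecules, by 11.7 kcal/mol. And for the last of the three, going from the gas phase to a conductor-like polarizable continuum model of water at B3LYP-D3(BJ)/ma-def2-SVP (with p functions on hydrogen), both on the geometries optimised in a conductor-like polarizable continuum model of acetonitrile, in electronic energy, lowers the barrier, counted from the separated molecules, by 12.0 kcal/mol.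

Where does the step lead? The path ends with a reaction energy in electronic energy between the minima at the two ends of the path at ωB97M-V/def2-TZVP//B3LYP-D3(BJ)/ma-def2-SVP (with p functions on hydrogen) in a conductor-like polarizable continuum model of acetonitrile that comes to -3.6 kcal/mol. The same path also has a reaction energy in electronic energy between the minima at the two ends of the path at B3LYP-D3(BJ)/ma-def2-SVP (with p functions on hydrogen) in a conductor-like polarizable continuum model of acetonitrile that comes to -7.2 kcal/mol. The two sides also have a reaction energy in electronic energy between the separate, relaxed molecules of the two sides at ωB97M-V/def2-TZVP//B3LYP-D3(BJ)/ma-def2-SVP (with p functions on hydrogen) in a conductor-like polarizable continuum model of acetonitrile that comes to 1.6 kcal/mol. The blind forecast of 6.0 kcal/mol for the reaction energy in electronic energy between the separate, relaxed molecules of the two sides at ωB97M-V/def2-TZVP//B3LYP-D3(BJ)/ma-def2-SVP (with p functions on hydrogen) in a conductor-like polarizable continuum model of acetonitrile lies 4.4 kcal/mol over the calculated value.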